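A para-nitrophenyl group and a trifluoromethyl group sit at the two ends of the reacting chain in `O=[N+]([O-])c1ccc([C:1](=[O:9])/[CH:6]=[C:4](/C(F)(F)F)[O:5][SiH3:8])cc1>>O=[N+]([O-])c1ccc(/[C:1]([O:9][SiH3:8])=[CH:6]/[C:4](C(F)(F)F)=[O:5])cc1`. The step drawn here, read from left to right, is a 1,5-shift of a silyl group between the two oxygens of a silyl enol ether of a 1,3-dicarbonyl compound. The reacting atoms form the chain O9, C1, C6, C4, O5, with the silicon atom Si8 attached at O5. C1 is a ketone carbon: it carries the para-nitrophenyl group, is doubly bonded to O9 and is singly bonded to C6. In the benzene ring, the nitro group stands para to the carbon attached to C1. C6 bears one hydrogen and links C1 to C4. C4 carries the trifluoromethyl group and O5, and is doubly bonded to C6. As drawn, C1 and O5 stand on the same side of that double bond. Si8 bears three hydrogens, and O5 is its fourth substituent. At silicon, O5-Si8 breaks and O9-Si8 forms. Four bonds of the chain change order as drawn: C4-O5 rises to a double bond, C6-C4 drops to a single bond, C1-C6 rises to a double bond, and O9-C1 drops to a single bond. The hydrogen on C6, the fluorine atoms, the benzene ring and the nitro group keep their bonds. The product is again a silyl enol ether, now with the trifluoromethyl group on the ketone carbon C4 and with the para-nitrophenyl group on the enol carbon C1, which bears O9 and its silyl group. O9 and C4 stand on the same side of the new double bond between C1 and C6. The two ends of the chain carry different groups, so reactant and product are distinct isomers. Both barriers are electronic energies in the gas phase, counted from the reactant at its lowest located minimum, on geometries from B3LYP-D3(BJ)/def2-SVP. 6.6 kcal/mol at B3LYP-D3(BJ)/def2-SVP, 7.2 kcal/mol at ωB97M-V/def2-TZVP: this step's barrier moves by +0.6 kcal/mol between the two. Of its class 100 steps are computed alike: for them that move has a median of +0.1 kcal/mol, and eight of ten lie between -0.4 kcal/mol and +0.6 kcal/mol: this step lies at the upper edge of that span. The class's median move, +0.1 kcal/mol, is small: what counts on a next step of this class computed alike is the allowance: the barrier at B3LYP-D3(BJ)/def2-SVP with the median added came within 0.5 kcal/mol of the barrier at ωB97M-V/def2-TZVP in eight of ten or more of these steps. For this step the sum is 6.7 kcal/mol and the barrier at ωB97M-V/def2-TZVP 7.2 kcal/mol: 0.5 kcal/mol apart, within the allowance; without the median added the miss is 0.6 kcal/mol; this step is one of the 100 steps counted.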